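The question is which bonds change in the step `C[C@@:4](C1OCCO1)([CH2:9][CH:3]=[CH2:5])[CH:2]=[CH2:6]>>C/[C:4](C1OCCO1)=[CH:2]\[CH2:6][CH2:5][CH:3]=[CH2:9]`, and how high its barrier stands.

The bond to be made is C5-C6, and the bond to be broken is C9-C4. C6 is the methylene end of the vinyl group on C4, and C5 is the methylene end of the allyl group on C4. The bond that breaks joins the quaternary carbon C4 to C9, the saturated carbon of that allyl group. Read along the chain, the reactant runs C6, C2, C4, C9, C3, C5: a diene with C4 and C9 as the saturated pair between its double bonds and with C5 and C6 at its ends. This is the skeleton of a Cope rearrangement. C5-C3 drops to a single bond. C2-C6 drops to a single bond. C3-C9 rises to a double bond. C4-C2 rises to a double bond. As drawn, one bond forms, one bond breaks, and each side of the arrow has two double bonds.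

C4 also carries the methyl group and a dioxolane ring, a ring of five atoms with three carbons and two oxygens, attached through the carbon between the oxygens. Both groups stay on C4. In the reactant C4 is a stereocentre with four different groups: the methyl group, the ring, C9 and C2. In the product C4 has three neighbours, the methyl group, the ring and C2, and the stereocentre is gone. The drawn product has the methyl group and C6 cis across the C4-C2 double bond. Its chain reads C4, C2, C6, C5, C3, C9: again a diene, now with C6 and C5 as the saturated pair, and with C9 as the methylene end of a terminal double bond. Reactant and product are isomers, and every hydrogen stays on its carbon. At the saddle point the reacting atoms C2, C3, C4, C5, C6 and C9 form a ring of six atoms in a chair.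

Each number in a solvent rests on single points at the gas-phase geometries, in electronic energy at B3LYP-D3(BJ)/def2-SVP, and is set against the gas phase; the barrier is counted from the minimum at the reactant end of the path; up to 0.5 kcal/mol counts as about the same. The calculation gives this step a barrier of 31.0 kcal/mol in the gas phase. In the conductor-like model acetonitrile raises the barrier by 0.2 kcal/mol and toluene raises it by 0.1 kcal/mol: both count as about the same as in the gas phase. In SMD acetonitrile lowers the barrier by 0.1 kcal/mol and toluene lowers it by 0.3 kcal/mol: both count as about the same as in the gas phase. The conductor-like model and SMD lie within 0.5 kcal/mol of each other in the barrier, for each solvent. The charges are IAO charges. The labelled atoms are the carbons C2, C3, C5 and C6 of the reactant's double bonds and the saturated carbons C4 and C9 between them; at these, C5-C6 forms, C9-C4 breaks, C3-C9 and C4-C2 rise to double bonds, and C5-C3 and C2-C6 drop to single bonds. The labelled atoms bear about as much charge, whatever its sign, at the transition state as at the reactant end of the path. Of every 100 steps computed alike whose labelled atoms bear about as much charge, signs aside, at the transition state, acetonitrile in the conductor-like model lowers the barrier in 48, leaves it about the same in 35 and raises it in 17: this step is one of the 35 with about the same barrier; in SMD acetonitrile leaves this step's barrier about the same.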